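Let us write the step on the board: `C=[C:3]=[CH2:6].C[CH:7]([NH:9]O)[CH3:8]>>C/[CH:7]=[N:9]/O.C=[C:3]([CH3:6])[CH3:8]`. The forecaster thought that a carbon and not a hydrogen would be the demanding traveller here. Partner A is `C[CH:7]([CH3:8])[NH:9]O`, which bears H9, C7, C8 and N9, and partner B is `C=[C:3]=[CH2:6]`, which bears C3 and C6.

We read off the drawing. H9 travels from N9 to C6, and C8 travels from C7 to C3. C6-H9 and C8-C3 are the new bonds, and H9-N9 and C8-C7 are lost. C7-N9 rises to a double bond, and C6-C3 drops to a single bond. The six atoms H9, N9, C7, C8, C3 and C6 form the ring of the transition state.

Now we follow the forecaster's line of thought, with the board still free of numbers. The forecaster reasoned that shifting a methyl through a cyclic array would cost more than shifting a hydrogen. The forecaster pictured the methyl carbon passing between long partial bonds on both sides. The forecaster thought that the lobes of carbon would overlap poorly with both neighbours at once. The forecaster judged that the allene and the hydroxyl on nitrogen might help somewhat, and it still expected a barrier above that of a hydrogen transfer.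

The geometry came next in that reasoning. The forecaster assumed that both partial carbon-carbon bonds would be stretched past a normal single bond. The forecaster reasoned that C8-C3 should be a little longer than C8-C7 since the step would be favourable overall. The forecaster expected bond breaking and bond making to be balanced, and it concluded that the transition state would be central.

Now we turn to the calculation and take the energies. Energies are given in electronic energy at ωB97M-V/def2-TZVP//B3LYP-D3(BJ)/def2-SVP in the gas phase, unless something else is named, and a barrier is counted from the complex of the two partners. We trace the step from end to end, and the path has a single stage. The step as a whole carries a reaction energy in electronic energy between the minima at the two ends of the path at ωB97M-V/def2-TZVP//B3LYP-D3(BJ)/def2-SVP in the gas phase that comes to -27.0 kcal/mol. The climb comes out as a 90.1 kcal/mol barrier in electronic energy above the complex of the two partners at ωB97M-V/def2-TZVP//B3LYP-D3(BJ)/def2-SVP in the gas phase. The blind forecast of 55.0 kcal/mol for the barrier in electronic energy above the complex of the two partners at ωB97M-V/def2-TZVP//B3LYP-D3(BJ)/def2-SVP in the gas phase came out 35.1 kcal/mol too low.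

We move to the distances, starting with the new carbon-carbon bond. Against a C8-C3 distance of 1.51 Å at the product end of the path, the optimised structure has a C8-C3 distance of 2.07 Å at the transition state. The forecast of 2.25 Å for C8-C3 came out 0.18 Å too long.

Now the bond that C8 gives up. In partner A we read a C8-C7 distance of 1.53 Å at the reactant end of the path, then a C8-C7 distance of 2.14 Å at the transition state. The forecast of 2.10 Å for C8-C7 came out 0.04 Å too short, which counts as a hit. The guess that C8-C3 would be a little longer than C8-C7 does not hold: C8-C3 is the shorter of the two at the transition state.

On the hydrogen's side we read an H9-N9 distance of 1.02 Å at the reactant end of the path, then an H9-N9 distance of 1.11 Å at the transition state. The receiving carbon has a C6-H9 distance of 1.69 Å, against a C6-H9 distance of 1.10 Å at the product end of the path.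

Next we write up the electrons. By bond order is meant the Wiberg bond order in the IAO basis, by charge the IAO charge, at B3LYP-D3(BJ)/def2-SVP. For the two carbon-carbon bonds, C8-C3 stands at 45% of its change in bond order at the transition state, and C8-C7 stands at 54% of its change in bond order. For the hydrogen, H9-N9 stands at 24% of its change in bond order, and C6-H9 stands at 20% of its change in bond order. At the transition state, H9-N9 and C6-H9 are about equally far along.

We add the orbitals and the flow of charge to the board. On the orbitals, the gap from the HOMO of partner A to the LUMO of partner B at B3LYP-D3(BJ)/def2-SVP, 6.6 eV, is smaller than the gap from the HOMO of partner B to the LUMO of partner A at B3LYP-D3(BJ)/def2-SVP, 8.9 eV. Partner A has given up 0.20 e of charge at the transition state, and partner B has taken up 0.20 e of charge at the transition state.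

One line remains for all four bonds. The four forming and breaking bonds have made 36% of their change in bond order on average at the transition state. On the look of the transition state, the blind forecast that the transition state would be central does not hold: the transition state is early.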